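How close can anyone come to the barrier and the transition state of this step from the drawn structures alone?

Let us begin with what the forecaster could see, and what not. It had the drawing of the reaction, `CC(C)(C)c1ccc[n:7]c1.[CH2:2]1[O:1][O:8]1>>CC(C)(C)c1ccc[n+:7]([O-:1])c1.[CH2:2]=[O:8]`, and it was told which bonds change, along with the level and the medium. It had no number of the calculation: no energy, no length, no charge. Read the drawing with me before we go on.

The step drawn here, read from left to right, is an oxidation of a pyridine at nitrogen to its N-oxide by a dioxirane. Partner A is `CC(C)(C)c1ccc[n:7]c1`, which bears N7, and partner B is `[CH2:2]1[O:1][O:8]1`, which bears O1, C2 and O8. Partner B is a three-membered ring made of C2, O1 and O8. Partner A is a six-membered ring with N7 in it, and its tert-butyl group stands on a ring carbon one atom removed from N7. The drawing has N7-O1 forming, while O1-O8 and O1-C2 both break. On the right, O1 sits on N7 in `CC(C)(C)c1ccc[n+]([O-])c1`, and C2 and O8 remain as `[CH2:2]=[O:8]`, where O8-C2 rises to a double bond.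

Now follow the forecaster's thinking, one step at a time. The forecaster reasoned that the lone pair on N7 would attack O1 along the axis of the O1-O8 bond. The forecaster pictured that bond stretching under the attack. The forecaster argued that the step should be strongly exothermic, with a weak oxygen-oxygen bond lost and a strong carbonyl gained. The forecaster concluded that the transition state should be early. The forecaster expected the forming N7-O1 distance to stay well beyond a normal single bond, and it expected O1-O8 to be stretched moderately beyond its length in the ring. The forecaster judged the nitrogen of the ring a moderately good nucleophile. The forecaster thought the tert-butyl group would be a mild donor that would lower the barrier a little. The forecaster expected a low barrier.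

With that forecast on the table, we can open the calculation and take one question at a time. Energies are given in enthalpy at ωB97M-V/def2-TZVP//B3LYP-D3(BJ)/def2-SVP in the gas phase and a barrier is counted from the separated molecules, unless something else is named. Across the whole step, the calculation has a reaction energy of -28.9 kcal/mol between the separate, relaxed molecules of the two sides, in enthalpy at ωB97M-V/def2-TZVP//B3LYP-D3(BJ)/def2-SVP in the gas phase. For the climb to the transition state, it first offers an 8.6 kcal/mol barrier above the separated molecules, in electronic energy at B3LYP-D3(BJ)/def2-SVP in the gas phase. Next comes a 19.2 kcal/mol barrier above the separated molecules, in enthalpy at ωB97M-V/def2-TZVP//B3LYP-D3(BJ)/def2-SVP in the gas phase. The blind forecast of 9.0 kcal/mol for the barrier in enthalpy above the separated molecules at ωB97M-V/def2-TZVP//B3LYP-D3(BJ)/def2-SVP in the gas phase came out 10.2 kcal/mol too low.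

Now the geometry, starting with the new bond. The optimised structure has N7-O1 at 1.28 Å at the product end of the path, and the saddle point of the path has N7-O1 at 1.78 Å at the transition state. The forecast of 2.00 Å for N7-O1 came out 0.22 Å too long.

Then we look inside the ring of partner B. The path has O1-O8 at 1.49 Å at the reactant end of the path, then O1-O8 at 1.94 Å at the transition state. The forecast of 1.88 Å for O1-O8 came out 0.06 Å too short, which counts as a hit. The third bond in play has O1-C2 at 1.38 Å at the reactant end of the path, then O1-C2 at 1.45 Å at the transition state.

What does the climb consist of, once the two partners are pulled apart at the saddle point? Partner A carries an electronic distortion energy of partner A of 1.6 kcal/mol at B3LYP-D3(BJ)/def2-SVP in the gas phase. Partner B carries an electronic distortion energy of partner B of 32.5 kcal/mol at B3LYP-D3(BJ)/def2-SVP in the gas phase. Between the two stands an electronic interaction energy of -25.6 kcal/mol between the two distorted partners at the transition state at B3LYP-D3(BJ)/def2-SVP in the gas phase. As to the frontier orbitals, the gap from the HOMO of partner B to the LUMO of partner A at B3LYP-D3(BJ)/def2-SVP, 6.9 eV, is larger than the gap from the HOMO of partner A to the LUMO of partner B at B3LYP-D3(BJ)/def2-SVP, 6.0 eV.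

Two definitions are needed before we go on. Charges are IAO charges and bond orders are Wiberg bond orders in the IAO basis, at B3LYP-D3(BJ)/def2-SVP. Let us see where the electrons have gone. Partner A has given up 0.49 e of charge at the transition state, and partner B has taken up 0.49 e of charge at the transition state. Atom by atom, the path runs from -0.29 e on N7 at the reactant end of the path to 0.00 e on N7 at the transition state. Likewise it runs from -0.23 e on O8 at the reactant end of the path to -0.49 e on O8 at the transition state.

The last question is how far each bond has come. The three drawn bonds carry a bond order of 0.51 for N7-O1, a bond order of 0.45 for O1-O8 and a bond order of 0.84 for O1-C2. Beside them stands a bond order of 1.19 for O8-C2. Along the path the bonds change in one stage, and along the path O1-O8 changes before O1-C2. N7-O1 stands at 41% of its change in bond order at the transition state. O1-O8 stands at 56% of its change in bond order. O1-C2 stands at 13% of its change in bond order. On average the three forming and breaking bonds stand at 37% of their change in bond order. The blind forecast that the transition state would be early holds: the transition state is early.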